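Open your notes at a small ring and ask what sits where. The reaction as drawn is `CN1[CH2:5][CH:1]=[C:9](c2cccc(C#N)c2)[CH2:6]1>>Cn1[cH:5][cH:1][c:9](-c2cccc(C#N)c2)[cH:6]1.[H][H]`. Start with the left side. The ring has five members: the nitrogen, C5, C1, C9 and C6. The nitrogen bears a methyl group and is bonded to both C5 and C6, so each of these two carbons has the nitrogen as a neighbour. C5 and C6 are methylene carbons: C5 holds H5 and another hydrogen, and C6 holds H6 and another hydrogen. C1 and C9 are joined by the one double bond of the ring. C1 bears a hydrogen, and C9 bears a benzene ring with a cyano group meta to the point of attachment.

Are the two methylene ends alike, then? They are not: C6 is bonded to the carbon with the aryl group, and C5 is bonded to the carbon with the hydrogen.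

What has to happen to get from left to right? The right side shows the same five ring atoms and a hydrogen molecule. H5 comes off C5, H6 comes off C6, and those two atoms end up bonded to each other. So two carbon-hydrogen bonds break and one new bond forms, and each of C5 and C6 keeps one hydrogen. And the carbon skeleton? C5-C1 rises to a double bond, C9-C6 rises to a double bond, and C1-C9 drops to a single bond. The methyl group, the aryl group and its cyano group stay where they are drawn.

So what does this step cost you?

No structure was relaxed in a solvent: each number there rests on single points at the gas-phase geometries and is set against the gas phase; energies are electronic, at B3LYP-D3(BJ)/def2-SVP, the barrier counted from the minimum at the reactant end of the path; 0.5 kcal/mol or less counts as about the same.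

For this step the calculation finds a barrier of 45.6 kcal/mol in the gas phase.

In the conductor-like model acetonitrile lowers the barrier by 1.1 kcal/mol and toluene lowers it by 0.6 kcal/mol.

In SMD acetonitrile lowers the barrier by 0.9 kcal/mol and toluene lowers it by 0.2 kcal/mol: the second counts as about the same as in the gas phase.

For each solvent the two continuum models, the conductor-like one and SMD, give barriers within 0.5 kcal/mol of each other.

By charge is meant the IAO charge.

The named atoms are the ring carbons C5, C1, C9 and C6 and the hydrogens H5 and H6: at them the H5-C5 and C6-H6 bonds break, the H5-H6 bond forms, C5-C1 and C9-C6 rise to double bonds, and C1-C9 drops to a single bond.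

Signs aside, the named atoms bear 0.22 e less charge at the transition state than at the reactant end of the path.

In every 100 steps computed alike whose named atoms bear over 0.10 e less charge, signs aside, at the transition state, acetonitrile in the conductor-like model lowers the barrier in 31, raises it in 33 and leaves it about the same in 36: this step belongs to the 31 with the lower barrier; in SMD acetonitrile lowers this step's barrier.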